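`c1ccc2ccc(nc2[c:3]1[O-:6])C(Nc1ccc(cc1)C)=O.[CH3:1][Cl:5]`

Two bonds define this step, O6-C1, which forms, and C1-Cl5, which breaks: `c1ccc2ccc(nc2[c:3]1[O-:6])C(Nc1ccc(cc1)C)=O.[CH3:1][Cl:5]>>c12nc(C(=O)Nc3ccc(cc3)C)ccc2ccc[c:3]1[O:6][CH3:1].[Cl-:5]`. In the reactants O6 carries the negative charge and is bonded to the ring carbon C3, while C1 is the methyl carbon bonded to Cl5. In the products O6 joins C3 to C1 in a neutral methoxy group, and Cl5 stands alone as a chloride ion. The amide group is drawn unchanged on both sides. As drawn, the step is a displacement of halide from an alkyl halide by an aryloxide.

How high is the saddle point between these two sides? Does one number answer that, or does the answer change with the kind of energy and with the zero of the count?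

A number needs a convention: barriers count from the separate molecules, as gas-phase electronic energy, if nothing else is said. The neural network potential OrbMol v2 produced the energies and geometries. The calculation yields a barrier of 6.6 kcal/mol in electronic energy above the separated molecules for this saddle point. The path was traced from one initial conformer.

Free energy is the next kind to place. The treatment of low modes after Grimme puts the entropy of each vibration between that of a harmonic oscillator and that of a free rotor, closer to the rotor the softer the vibration, while zero-point energy and enthalpy stay harmonic. For the same saddle point, free energy yields a barrier of 19.1 kcal/mol in free energy (298 K, 1 atm, low modes treated after Grimme) above the separate molecules. On the scale of free energy, the barrier counted from the separated molecules is 12.5 kcal/mol higher than in electronic energy.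

From where is the barrier counted? So far the zero has been the separate molecules. The two partners also form a bound pair on the reactant side, and that minimum is a zero of its own. The electronic barrier is 9.6 kcal/mol higher from the partners' complex than from the separate molecules. In electronic energy, this second zero gives a barrier of 16.2 kcal/mol in electronic energy above the two partners' complex. In free energy, the same zero gives a barrier of 17.4 kcal/mol in free energy above the complex of both partners. The potential was built to copy ωB97M-V with def2-TZVPD.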